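Notes to self on this rearrangement. What the forecaster could see: the two structures, the list of bonds that change, and the method to be used. What it could not see: any number from the calculation. The starting ether is `Fc1cccc([C:3]([CH2:2][O:9][CH:1]=[CH2:6])=[CH2:5])c1` and the aldehyde that comes out is `Fc1cccc([C:3](=[CH2:2])[CH2:5][CH2:6][CH:1]=[O:9])c1`.

Reading the drawing. O9 links the vinyl unit C1, C6 to the allyl unit C2, C3, C5. The fluorinated aryl ring sits on C3, the middle allyl carbon. C6-C5 forms and O9-C2 breaks. C1-O9 rises to a double bond, and C2-C3 rises to a double bond. C6-C1 drops to a single bond, and C3-C5 drops to a single bond. The reacting atoms make a ring of six at the saddle point, in a chair shape.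

Now the forecast. The forecaster reasoned that the aryl group stands on neither bond-making nor bond-losing atom and stays next to an alkene on both sides. It reasoned that the group should therefore shift the barrier only slightly against the unsubstituted ether. The fluorine was thought to be remote, a weak perturbation. The forecaster pictured a thermal cyclic shift with no ionic character needed, and from that class of reaction it guessed its barrier. For the geometry, the forecaster expected the carbon-oxygen bond to be somewhat further in its breaking than the carbon-carbon bond in its forming, and it chose its two distances on that reasoning. The saddle point should, in the forecaster's view, lie balanced between the two ends.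

On to the calculation, geometry to begin with. C6-C5 ends as a C6-C5 distance of 1.54 Å at the product end of the path, and the optimised saddle point has a C6-C5 distance of 2.32 Å at the transition state. The forecast of 2.25 Å for C6-C5 was 0.07 Å too short, which counts as a hit. The ether bond starts as an O9-C2 distance of 1.43 Å at the reactant end of the path, and at the saddle point I find an O9-C2 distance of 1.90 Å at the transition state. For this second distance, the forecast of 1.95 Å for O9-C2 was 0.05 Å too long, which counts as a hit. The structure carries a single imaginary frequency of 475i cm-1, and the path has a single stage.

Convention for energies: the level is ωB97M-V/def2-TZVP//B3LYP-D3(BJ)/def2-SVP in the gas phase and the energies are given in free energy (harmonic, 1 M), unless something else is named; a barrier is counted from the reactant at its lowest located minimum. The climb comes out as a 30.3 kcal/mol barrier in free energy (harmonic, 1 M) above the reactant at its lowest located minimum at ωB97M-V/def2-TZVP//B3LYP-D3(BJ)/def2-SVP in the gas phase. The blind forecast of 27.0 kcal/mol for the barrier in free energy (harmonic, 1 M) above the reactant at its lowest located minimum at ωB97M-V/def2-TZVP//B3LYP-D3(BJ)/def2-SVP in the gas phase was 3.3 kcal/mol too low. For the whole step the computed balance is a -19.5 kcal/mol reaction energy in free energy (harmonic, 1 M) between the separate, relaxed molecules of the two sides at ωB97M-V/def2-TZVP//B3LYP-D3(BJ)/def2-SVP in the gas phase.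

Then the question of how far the bonds have come. A word on definitions: the charges are IAO charges and the bond orders are of Wiberg's kind, in the IAO basis, at B3LYP-D3(BJ)/def2-SVP. Bond by bond, C6-C5 has made 33% of its change in bond order at the transition state, and O9-C2 has made 51% of its change in bond order. Also worth keeping: on average the two forming and breaking bonds stand at 42% of their change in bond order. Where the saddle point lies on the path: the blind forecast that the transition state would be central holds: this is a central transition state.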